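I start on the left, with `C[C@@H:4]([F:9])[CH2:5][SiH3:8]`. C4 carries three things besides C5: a methyl group, one hydrogen and the fluorine F9. C5 is a methylene carbon. Its other heavy neighbour is Si8, and Si8 bears three hydrogens. Fluorine and silicon sit on neighbouring carbons, then. The chain has three carbons, and C4 is a stereocentre as drawn. On the right I find two molecules: `C[CH:4]=[CH2:5]` and `[F:9][SiH3:8]`. As drawn, from left to right, this step is a four-centre beta-elimination of a 2-substituted ethylsilane.

Now I count what must change. Si8-F9 forms. Si8-C5 breaks. C4-F9 breaks. That makes one new bond and two lost ones. C5-C4 rises to a double bond. On the left, silicon has one carbon neighbour. On the right, its new neighbour is fluorine. The three hydrogens on Si8 stay on Si8. The methyl group stays on C4, and C5 keeps its two hydrogens. The alkene carries that methyl group on C4 and ends in a methylene at C5. F9 moves from carbon to silicon. The four atoms C4, C5, Si8 and F9 are the ones I must follow.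

I fix my terms now. Unless something else is named, an energy here is an electronic energy at B3LYP-D3(BJ)/def2-SVP in the gas phase, and a barrier is counted from the minimum at the reactant end of the path. The bond orders are of Wiberg's kind, in the IAO basis and the charges are IAO charges.

I look at Si8, C5 and C4 on the computed path: at 2% of the stretch of the path in which the bonds change the electronic energy at B3LYP-D3(BJ)/def2-SVP in the gas phase is 5.6 kcal/mol above the minimum at the reactant end of the path, with Si8-F9 at 2.37 Å (bond order 0.07), Si8-C5 at 1.91 Å (0.89), C4-F9 at 1.43 Å (0.81). The path has a single stage. I keep my eye on F9 and Si8.

Where does the transition state lie? The transition state comes at 50% of the stretch of the path in which the bonds change. How high does it stand? The climb comes out as a barrier of 33.0 kcal/mol in electronic energy above the minimum at the reactant end of the path at B3LYP-D3(BJ)/def2-SVP in the gas phase. Beside it stands a barrier of 30.3 kcal/mol in electronic energy above the minimum at the reactant end of the path at ωB97M-V/def2-TZVP//B3LYP-D3(BJ)/def2-SVP in the gas phase. I note both and move on.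

How far have the bond changes come at that saddle point? Judged by how far the bond changes have come at the transition state, 53% on average (under 40% early, over 60% late), the transition state is central; the per cent of the stretch says where it lies on the way, which is another measure. Now the two bonds that break, C4-F9 and Si8-C5. Which is further along there? C4-F9 is further along than Si8-C5 at the transition state.

I leave the saddle point and go on to Si8, C5 and C4 in the calculation: at 98% of the stretch of the path in which the bonds change the electronic energy at B3LYP-D3(BJ)/def2-SVP in the gas phase is 4.2 kcal/mol above the minimum at the reactant end of the path, with Si8-F9 at 1.65 Å (bond order 0.67), Si8-C5 at 2.64 Å (0.09), C4-F9 at 2.39 Å (0.02). At 98% of that stretch the path is not yet at its end: the energy there lies 15.4 kcal/mol above the minimum at the product end of the path. The calculation finds a -11.2 kcal/mol reaction energy in electronic energy between the minima at the two ends of the path at B3LYP-D3(BJ)/def2-SVP in the gas phase.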